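A: The forecaster had the drawn structures and the list of bonds that change. The calculation's numbers stayed hidden from it.

B: Then show me what it had.

A: The step runs `C[SiH:6](C)[C@H:9]1[CH:5]=[CH:4][CH:2]=[C:7]1c1ncco1>>C[SiH:6](C)[C@@:7]1(c2ncco2)[CH:9]=[CH:5][CH:4]=[CH:2]1`.

B: What kind of step is that?

A: As drawn, from left to right, this step is a [1,5]-sigmatropic shift of a silyl group around a cyclopentadiene ring.

B: Read the ring for me, atom by atom.

A: It has five carbons. Si6 sits on C9, the one saturated ring carbon, and the oxazole ring sits on its neighbour C7. Si6-C9 breaks and Si6-C7 forms. C9-C5 rises to a double bond, and so does C2-C4. C7-C2 and C4-C5 drop to single bonds.

B: What transition state did the forecaster build from that?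

A: The forecaster pictured a single bridging structure with both silicon-carbon contacts long and partial. It reasoned that large, polarizable silicon would tolerate that bridging position.

B: And the height of the barrier?

A: The forecaster expected the oxazole ring on C7 to add to the barrier, compared with a migration onto an unsubstituted ring carbon. It also reasoned that the electron-poor ring would partly compensate by stabilizing negative charge on the pentadienyl fragment. The forecaster concluded that the barrier should stand somewhat above the case without the oxazole ring.

B: Where along the path did it place the transition state?

A: The forecaster argued that the oxazole ring would lose its conjugation with the diene once it rode on C7. It also expected a quaternary centre to be built there. The forecaster concluded that the step should be uphill. The transition state should then be late, with the forming Si6-C7 contact the shorter of the two.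

B: Let us have the calculation, starting with the energy.

A: Energies are given in electronic energy at PBE0-D3(BJ)/def2-TZVP//B3LYP-D3(BJ)/def2-SVP in the gas phase, unless something else is named, and a barrier is counted from the reactant at its lowest located minimum.

B: How high is the climb?

A: The calculation gives a 15.2 kcal/mol barrier in electronic energy above the reactant at its lowest located minimum at PBE0-D3(BJ)/def2-TZVP//B3LYP-D3(BJ)/def2-SVP in the gas phase. The blind forecast of 17.0 kcal/mol for the barrier in electronic energy above the reactant at its lowest located minimum at PBE0-D3(BJ)/def2-TZVP//B3LYP-D3(BJ)/def2-SVP in the gas phase came out 1.8 kcal/mol too high, which counts as a hit.

B: Now the forming contact.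

A: The new bond ends with an Si6-C7 distance of 1.97 Å at the product end of the path. The optimised structure of the saddle region has an Si6-C7 distance of 2.21 Å at the transition state. The forecast of 2.30 Å for Si6-C7 came out 0.09 Å too long, which counts as a hit.

B: And the breaking contact?

A: It starts from an Si6-C9 distance of 1.95 Å at the reactant end of the path, and the computed structure then has an Si6-C9 distance of 2.24 Å at the transition state. The forecast of 2.42 Å for Si6-C9 came out 0.18 Å too long.

B: How far have the bonds come?

A: Charges are IAO charges and bond orders are Wiberg bond orders in the IAO basis, at B3LYP-D3(BJ)/def2-SVP. The silicon contacts appear as Si6-C7 with a bond order of 0.37 at the transition state and Si6-C9 with a bond order of 0.36. The ring bonds that end as double bonds appear as C9-C5 with a bond order of 1.39 and C2-C4 with a bond order of 1.49. Those that end as single bonds appear as C7-C2 with a bond order of 1.27 and C4-C5 with a bond order of 1.40.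

B: Put those on a scale of progress.

A: Si6-C7 stands at 53% of its change in bond order, and Si6-C9 stands at 56% of its change in bond order. The two forming and breaking bonds have made 54% of their change in bond order on average.

B: Do the two silicon contacts keep pace along the way?

A: Along the path Si6-C9 and Si6-C7 change together. Along the path the bonds change in one stage, and the structure has a synchronicity of 0.97 at the transition state.

B: Where, then, does the transition state stand?

A: The blind forecast that the transition state would be late does not hold: this is a central transition state.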